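Seeing the drawing, the forecaster thought at once of the five-membered ring and the sulfur in it. The reaction as drawn is `C[C@H:1]1[C:7](C2CC2)=[CH:5][CH2:3][S:2]1(=O)=O>>C/[CH:1]=[C:7](/C1CC1)[CH:5]=[CH2:3].O=[S:2]=O`. On the left, S2 carries two oxygens and sits in the ring between C1 and C3. C1 bears a methyl group and one hydrogen, C3 is a plain methylene, and the ring double bond runs from C7 to C5, with a cyclopropyl group on C7. C7 is joined to C1, so the carbon chain of the ring runs C1, C7, C5, C3. On the right stands an open diene with the cyclopropyl group still on C7, and next to it free sulfur dioxide. Reading across the arrow, C1-S2 and C3-S2 break. C1-C7 rises to a double bond, C5-C3 rises to a double bond, and C7-C5 drops to a single bond. As drawn, from left to right, this step is a cheletropic loss of sulfur dioxide from a 3-sulfolene to a diene.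

The forecaster reasoned that both carbon-sulfur bonds would stretch in one motion with nothing stopping in between. It reasoned that the methyl group on C1 would make C1-S2 the weaker bond. Partial positive or radical character should sit better on that secondary carbon than on the unsubstituted C3. The cyclopropyl group on C7 was expected to donate into the growing C1-C7 double bond and to push the same way. The forecaster concluded that C1-S2 should be stretched further than C3-S2 at the saddle point. The forecaster pictured a transition state in the centre of the path, with the free energy gained by releasing a gas expected to balance the loss of two bonds. The forecaster argued that energy would have to be paid to stretch two carbon-sulfur bonds before the new double bonds gave any of it back. It judged that the methyl and cyclopropyl groups would shave a little from what the bare ring would need. The forecaster concluded with one figure for the barrier and one length for each breaking bond.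

Now the calculation. From here on, what follows is free energy (low modes after Grimme, 1 atm) at ωB97M-V/def2-TZVP on geometries from B3LYP-D3(BJ)/def2-SVP in the gas phase wherever nothing else is named, with each barrier counted from the reactant at its lowest located minimum. Anyone who wants to use this ring as a source of the diene asks about the height of the climb. The calculation arrives at a barrier in free energy (low modes after Grimme, 1 atm) above the reactant at its lowest located minimum at ωB97M-V/def2-TZVP//B3LYP-D3(BJ)/def2-SVP in the gas phase that comes to 35.9 kcal/mol. The blind forecast of 30.0 kcal/mol for the barrier in free energy (low modes after Grimme, 1 atm) above the reactant at its lowest located minimum at ωB97M-V/def2-TZVP//B3LYP-D3(BJ)/def2-SVP in the gas phase came out 5.9 kcal/mol too low. For the whole step, the computed balance is a 2.9 kcal/mol reaction energy in free energy (low modes after Grimme, 1 atm) between the separate, relaxed molecules of the two sides at ωB97M-V/def2-TZVP//B3LYP-D3(BJ)/def2-SVP in the gas phase.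

Next comes the structure at the top of the climb, and the two carbon-sulfur bonds are the place to look. The path has a single stage. For the bonds and atoms below, by bond order is meant the Wiberg bond order in the IAO basis, by charge the IAO charge, at B3LYP-D3(BJ)/def2-SVP. The ring starts with C1-S2 measuring 1.85 Å at the reactant end of the path and arrives at C1-S2 measuring 2.22 Å at the transition state. The forecast of 2.55 Å for C1-S2 came out 0.33 Å too long. On the methylene side of sulfur, the optimised structures have C3-S2 measuring 1.84 Å at the reactant end of the path and then C3-S2 measuring 2.48 Å at the transition state. The forecast of 2.35 Å for C3-S2 came out 0.13 Å too short, which counts as a hit. C1-S2 at the transition state, 2.22 Å, is shorter than C3-S2, 2.48 Å. The blind forecast that C1-S2 would be stretched further than C3-S2 does not hold.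

The charge on sulfur is worth a look beside these lengths. The sulfur atom appears as S2 with a charge of 1.90 e at the reactant end of the path and then as S2 with a charge of 1.48 e at the transition state.

Bond orders give the same structure in another currency. The carbon chain has a bond order of 1.28 for C1-C7, a bond order of 1.45 for C5-C3 and a bond order of 1.44 for C7-C5. The two breaking bonds stand at a bond order of 0.39 for C1-S2 and a bond order of 0.27 for C3-S2. The bond order of C3-S2 at the transition state, 0.27, is smaller than that of C1-S2, 0.39. C3-S2 is further along than C1-S2 at the transition state. C1-S2 has made 50% of its change in bond order at the transition state, and C3-S2 has made 65% of its change in bond order. The two breaking bonds have made 57% of their change in bond order on average. The blind forecast that the transition state would be central holds: the saddle point is central.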